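Student: Here is the step, `c1coc(/[C:4]([CH3:6])=[CH:1]/[CH:8]=[O:7])n1>>c1coc([C:4](=[CH2:6])/[CH:1]=[CH:8]\[OH:7])n1`. How high is its barrier, and what does its transition state look like?

Tutor: The forecaster thought first of the carbonyl group at the end of the chain. Read the drawing with that group in mind. C4 carries the oxazole ring and the methyl carbon C6, and C4 is double-bonded to C1. C1 is joined to C8, the carbonyl carbon, which is double-bonded to O7. H6 leaves C6 and ends up on O7, so H6-C6 breaks and H6-O7 forms. On the way C8-O7 drops to a single bond and C6-C4 rises to a double bond, while C4-C1 drops to a single bond and C1-C8 rises to a double bond.

The step drawn here, read from left to right, is a [1,5] sigmatropic shift of hydrogen from a methyl group, cis to the carbonyl group, to the oxygen of an enone or enal, giving a dienol.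

The forecaster reasoned that turning the strong carbon-oxygen double bond into an enol would cost energy. It thought that the oxazole ring would stabilise reactant and product to a similar extent, and that the ring should not alter the barrier much. The forecaster argued that a hydrogen travelling between a carbon and an oxygen that are not directly bonded would face a barrier of its own, and that the cost of the uphill step would push it further up. The same cost should also shape the transition state. The forecaster reasoned that an uphill step should have a transition state resembling the product. It expected the breaking bond to C6 to be stretched a good deal and the forming bond to O7 to be already short. It assumed that bonds from hydrogen to oxygen would be shorter by nature than those to carbon. It pictured H6 closer to O7 than to C6 at the saddle point, and it judged the transition state late.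

Now the energies. Unless something else is named, an energy here is an electronic energy at ωB97M-V/def2-TZVP on geometries from B3LYP-D3(BJ)/def2-SVP in the gas phase and a barrier is counted from the minimum at the reactant end of the path. The calculation first gives a 9.9 kcal/mol reaction energy between the minima at the two ends of the path, in electronic energy at ωB97M-V/def2-TZVP//B3LYP-D3(BJ)/def2-SVP in the gas phase. The climb itself comes out as a barrier of 30.8 kcal/mol above the minimum at the reactant end of the path, in electronic energy at ωB97M-V/def2-TZVP//B3LYP-D3(BJ)/def2-SVP in the gas phase. The blind forecast of 42.0 kcal/mol for the barrier in electronic energy above the minimum at the reactant end of the path at ωB97M-V/def2-TZVP//B3LYP-D3(BJ)/def2-SVP in the gas phase was 11.2 kcal/mol too high.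

Next, the geometry, beginning with the bond to oxygen, which has H6-O7 at 0.97 Å at the product end of the path as its end point. At the saddle point the optimised structure has H6-O7 at 1.24 Å at the transition state. The forecast of 1.26 Å for H6-O7 was 0.02 Å too long, which counts as a hit.

The bond to carbon starts out as H6-C6 at 1.10 Å at the reactant end of the path. The saddle point has H6-C6 at 1.40 Å at the transition state. The forecast of 1.40 Å for H6-C6 was exactly right, which counts as a hit.

The motion across that saddle point is a single imaginary frequency of 1785i cm-1. H6-O7 makes up 53% of the stretching of the two forming and breaking bonds in the imaginary mode, and H6-C6 makes up 47% of the stretching of the two forming and breaking bonds in the imaginary mode.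

Now the look of the transition state, atom by atom and bond by bond. Charges are IAO charges and bond orders are Wiberg bond orders in the IAO basis, at B3LYP-D3(BJ)/def2-SVP. The migrating atom carries 0.16 e on H6 at the reactant end of the path, then 0.27 e on H6 at the transition state. The carbon it leaves carries -0.40 e on C6 at the reactant end of the path, then -0.44 e on C6 at the transition state. The oxygen carries -0.40 e on O7 at the reactant end of the path, then -0.41 e on O7 at the transition state.

In the chain the calculation finds C6-C4 with a bond order of 1.35 and C4-C1 with a bond order of 1.33, along with C1-C8 with a bond order of 1.41 and C8-O7 with a bond order of 1.43. The two bonds to the migrating hydrogen show H6-O7 with a bond order of 0.43 and H6-C6 with a bond order of 0.42. How far have they come? H6-O7 has covered 52% of the way to its product bond order, and H6-C6 has covered 56% of the way to its product bond order. On average the two forming and breaking bonds stand at 54% of their change in bond order. The blind forecast that the transition state would be late does not hold: this is a central transition state.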